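Let's start at the board with the step as drawn, and look at what sits on each reacting atom: `[CH:7]#[N+:1][NH-:3].Fc1c(F)c(F)c(C[C:8]#[CH:9])c(F)c1F>>Fc1c(F)c(F)c(C[c:8]2[nH:3][n:1][cH:7][cH:9]2)c(F)c1F`

In the small partner, C7 carries one hydrogen and a triple bond to N1. N1 bears the formal positive charge and is joined to N3, which carries one hydrogen and the formal negative charge. In the alkyne, C9 is the terminal carbon with its hydrogen, and C8 carries a methylene group. That methylene links C8 to a six-membered carbon ring with five fluorine atoms on it, so the ring sits one atom away from the reacting carbon.

Now we read the labels across the arrow. Two bonds form: C7-C9 and N3-C8. The terminal carbon C9 ends up joined to C7, and C8, still holding its methylene, ends up joined to N3. The product has a five-membered ring made of C8, N3, N1, C7 and C9, and C7, C9 and N3 each still carry their hydrogen.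

The step drawn here, read from left to right, is a 1,3-dipolar cycloaddition of a nitrile imine to an alkyne.

We have one saddle point for this step, and there the reacting atoms form a ring of five atoms. It was optimised at B3LYP-D3(BJ)/def2-SVP, along with the minima on both sides, and every other level we discuss is a single point on those structures. So we have two questions for the board. How high is the barrier at each level? And how far apart are the numbers from one level to the next?

Unless the sentence names something else, read every energy as electronic energy at B3LYP-D3(BJ)/def2-SVP in the gas phase and every barrier as measured from the separated molecules.

We take the levels in the order their names suggest. The second level carries the same functional name as the geometry's own and swaps the basis set. Set against B3LYP-D3(BJ)/def2-SVP, B3LYP-D3(BJ)/6-31G(d)//B3LYP-D3(BJ)/def2-SVP lowers the barrier, counted from the separated molecules, by 1.1 kcal/mol; both barriers are in electronic energy in the gas phase. The third level stays on that second basis set and brings in another functional. Set against B3LYP-D3(BJ)/def2-SVP, M06-2X/6-31G(d)//B3LYP-D3(BJ)/def2-SVP raises the barrier, counted from the separated molecules, by 1.2 kcal/mol; both barriers are in electronic energy in the gas phase. The fourth level goes back to the basis set of the geometry's own level, with a third functional. Set against B3LYP-D3(BJ)/def2-SVP, ωB97X-D/def2-SVP//B3LYP-D3(BJ)/def2-SVP raises the barrier, counted from the separated molecules, by 3.0 kcal/mol; both barriers are in electronic energy in the gas phase.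

Now the barriers themselves, in the same order of levels. Keeping the structures of the saddle point and of the minima on both sides as B3LYP-D3(BJ)/def2-SVP gave them, the barrier in electronic energy above the separated molecules in the gas phase is 3.6 kcal/mol at B3LYP-D3(BJ)/def2-SVP, 2.5 kcal/mol at B3LYP-D3(BJ)/6-31G(d), 4.8 kcal/mol at M06-2X/6-31G(d) and 6.6 kcal/mol at ωB97X-D/def2-SVP.

Now the reaction energies, taken in that order again. The calculation gives the step a reaction energy of -112.8 kcal/mol in electronic energy between the separate, relaxed molecules of the two sides at B3LYP-D3(BJ)/def2-SVP in the gas phase. Next comes a reaction energy of -113.9 kcal/mol in electronic energy between the separate, relaxed molecules of the two sides at B3LYP-D3(BJ)/6-31G(d)//B3LYP-D3(BJ)/def2-SVP in the gas phase. After that we write down a reaction energy of -118.9 kcal/mol in electronic energy between the separate, relaxed molecules of the two sides at M06-2X/6-31G(d)//B3LYP-D3(BJ)/def2-SVP in the gas phase. The last entry on the board is a reaction energy of -121.1 kcal/mol in electronic energy between the separate, relaxed molecules of the two sides at ωB97X-D/def2-SVP//B3LYP-D3(BJ)/def2-SVP in the gas phase. Outside that comparison, ωB97M-V/def2-TZVP, which benchmarks usually find more accurate, gives this step a reaction energy of -113.2 kcal/mol on the same geometries. ωB97M-V/def2-TZVP also gives this step a barrier of 7.2 kcal/mol, though there it is not clearly the better level.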